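Look at what sits on the reacting atoms in `CC(C)(C)O[C@H:4]1[CH:9]=[CH:7][C:3]1=O>>CC(C)(C)O/[CH:4]=[CH:9]/[CH:7]=[C:3]=O`. The ring has four members: C3, C4, C9 and C7. C4 carries a tert-butoxy group and one hydrogen. Its ring neighbour C3 is the carbonyl carbon, and C7 and C9, with one hydrogen each, share the ring's carbon-carbon double bond. Which bond has to go? C3-C4 breaks, and the ring opens. What do you see on the right of the arrow? C3-C7 rises to a double bond, C9-C4 rises to a double bond, and C7-C9 drops to a single bond. As drawn, from left to right, this step is an electrocyclic ring opening of a cyclobutenone to a vinylketene.

Now, where do the structures come from? The saddle point and the minima on both sides were optimised at B3LYP-D3(BJ)/def2-SVP in the gas phase. Every other level here is a single point on those structures. That leaves you two open questions. What barrier does each level assign to this saddle point? And how far apart do the levels lie? Read every energy as electronic energy at B3LYP-D3(BJ)/def2-SVP in the gas phase unless the sentence names something else, and every barrier as measured from the reactant at its lowest located minimum.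

Take the shifts before the barriers. First keep the functional of the geometry's own level and change the basis set. Set against B3LYP-D3(BJ)/def2-SVP, B3LYP-D3(BJ)/def2-TZVP//B3LYP-D3(BJ)/def2-SVP lowers the barrier, counted from the reactant at its lowest located minimum, by 1.5 kcal/mol, both in electronic energy in the gas phase. Next, keep the basis set and change the functional. Set against B3LYP-D3(BJ)/def2-SVP, ωB97X-D/def2-SVP//B3LYP-D3(BJ)/def2-SVP raises the barrier, counted from the reactant at its lowest located minimum, by 4.6 kcal/mol, both in electronic energy in the gas phase. And the remaining level, which differs in both functional and basis set? Set against B3LYP-D3(BJ)/def2-SVP, M06-2X/6-31G(d)//B3LYP-D3(BJ)/def2-SVP raises the barrier, counted from the reactant at its lowest located minimum, by 4.2 kcal/mol, both in electronic energy in the gas phase.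

What are the barriers themselves? Go through the levels in the same order, starting from the geometry's own. The step faces a barrier of 20.2 kcal/mol at B3LYP-D3(BJ)/def2-SVP in the gas phase, in electronic energy, above the reactant at its lowest located minimum. Next in line stands a barrier of 18.7 kcal/mol at B3LYP-D3(BJ)/def2-TZVP//B3LYP-D3(BJ)/def2-SVP in the gas phase, in electronic energy, above the reactant at its lowest located minimum. Then you have a barrier of 24.8 kcal/mol at ωB97X-D/def2-SVP//B3LYP-D3(BJ)/def2-SVP in the gas phase, in electronic energy, above the reactant at its lowest located minimum. The fourth level gives a barrier of 24.4 kcal/mol at M06-2X/6-31G(d)//B3LYP-D3(BJ)/def2-SVP in the gas phase, in electronic energy, above the reactant at its lowest located minimum.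

And what about the two ends of the step, the ring on the left and the open chain on the right? Keep the order once more. The calculation has a reaction energy of -7.8 kcal/mol at B3LYP-D3(BJ)/def2-SVP in the gas phase, in electronic energy, between the reactant and the product, each at its lowest located minimum. Beside it stands a reaction energy of -9.6 kcal/mol at B3LYP-D3(BJ)/def2-TZVP//B3LYP-D3(BJ)/def2-SVP in the gas phase, in electronic energy, between the reactant and the product, each at its lowest located minimum. Then comes a reaction energy of -3.2 kcal/mol at ωB97X-D/def2-SVP//B3LYP-D3(BJ)/def2-SVP in the gas phase, in electronic energy, between the reactant and the product, each at its lowest located minimum. The series closes with a reaction energy of -3.5 kcal/mol at M06-2X/6-31G(d)//B3LYP-D3(BJ)/def2-SVP in the gas phase, in electronic energy, between the reactant and the product, each at its lowest located minimum.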